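`C[SiH:8](C)[C:6](c1cccc(Cl)c1)=[O:3]`

Note to self: start with the drawing. C6 is a carbonyl carbon with a double bond to O3, and two groups sit on it: a silicon, Si8, and a benzene ring. Si8 carries two methyl groups and one hydrogen. The ring has a chlorine meta to C6. O3 has no other neighbour. The step as drawn: `C[SiH:8](C)[C:6](c1cccc(Cl)c1)=[O:3]>>C[SiH:8](C)[O:3][C:6]c1cccc(Cl)c1`.

As drawn, from left to right, this step is a 1,2-shift of silicon from carbon to oxygen in an acylsilane.

Two drawn bonds are in play at Si8: Si8-C6 breaks and Si8-O3 forms, in the same step. C6-O3 drops to a single bond. Both structures are neutral, with no formal charge on any atom, and they are isomers. New in the product is the silicon-oxygen link: O3 now bears Si8 and C6, with a single bond to each, and C6 has just two bonds, one to O3 and one to the ring, a divalent carbene carbon as drawn.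

In this class one molecule passes through the saddle point; its barriers here are measured from the reactant at its lowest located minimum, at B3LYP-D3(BJ)/def2-SVP, gas phase, on that level's own geometries and harmonic frequencies. The zero-point energy is the vibrational energy left at absolute zero; the saddle point's share less the starting point's is added to the electronic barrier. With zero-point energy the barrier of this step reads 35.5 kcal/mol, in electronic energy 36.5 kcal/mol: they differ by the correction, -1.0 kcal/mol. The class is counted over 86 steps: their median correction is -0.8 kcal/mol, and four in five of them fall between -1.1 kcal/mol and -0.4 kcal/mol; the step told here lies inside that range. With only the electronic barrier of a further step in hand: take off 0.8 kcal/mol, keep 0.4 kcal/mol as margin; at least four of five counted steps lay inside. For this step the median correction gives 35.7 kcal/mol, the computed barrier 35.5 kcal/mol: a gap of 0.2 kcal/mol, inside the margin. On the same geometries the more reliable ωB97M-V/def2-TZVP gives this step an electronic barrier of 29.5 kcal/mol.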